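`C/[N+:1]([CH2-:3])=[CH:7]/C#N.CS[C:6]#[C:2]C`

Student: How high is the barrier when these two molecules join into a ring, and what does the transition state look like?

Tutor: Let me begin with what a forecaster thought on seeing only the drawn structures. The forecaster pictured a ring closure in a single event. The forecaster reasoned that the unsubstituted methylene end C3 would carry the larger share of the negative charge. It reasoned that the cyano group would spread charge away from C7 and should leave that end a weaker nucleophile. On the alkyne, the forecaster argued that the sulfur lone pair would push electron density toward C2, and that C6 should be the better site for attack. The forecaster concluded that C3 and C6 should pair well and that their contact should be the tighter one at the saddle point. The forecaster thought that C7 and C2 would be a poorer pair and that their distance should stay greater. For the energy, the forecaster judged that the cyano group would tame one molecule and that the alkyne would offer a middling orbital match. It reasoned further that a linear alkyne would have to bend, so the climb should be real. The forecaster assumed that both contacts would still be stretched and the alkyne only partly bent, so the saddle point should lie in the middle of the path.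

Now the structures, with their names. In what follows, partner A is `[CH2-:3]/[N+:1](C)=[CH:7]\C#N`, which bears N1, C3 and C7, and partner B is `C[C:2]#[C:6]SC`, which bears C2 and C6. As drawn, the product `CS[C:6]1=[C:2](C)[C@@H:7](C#N)[N:1](C)[CH2:3]1` holds a five-membered ring. C7-C2 forms and C3-C6 forms, the triple bond C2-C6 drops to a double bond, and the double bond N1-C7 drops to a single bond.

Start with geometry. For the contact at the cyano-bearing carbon, the optimised saddle point has C7-C2 measuring 2.51 Å at the transition state. On that distance, the forecast of 2.40 Å for C7-C2 was 0.11 Å too short, which counts as a hit. The contact at the methylene carbon comes next, and the same structure shows C3-C6 measuring 2.36 Å. The forecast of 2.15 Å for C3-C6 was 0.21 Å too short.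

Lengths tell only part of it, and bond orders say how much bonding is already there. A word on definitions: by bond order is meant the Wiberg bond order in the IAO basis, by charge the IAO charge, at B3LYP-D3(BJ)/def2-SVP. By that measure, the bond order of C7-C2 at the transition state, 0.20, and that of C3-C6, 0.24, are about the same. The alkyne unit appears as C2-C6 with a bond order of 2.45 at the transition state. For the pair of new bonds, on average the two forming bonds stand at 22% of their change in bond order. As to where the saddle point lies on the path, the blind forecast that the transition state would be central does not hold: the transition state is early.

Your question on the height remains. The convention comes before any energy: the level is ωB97M-V/def2-TZVP//B3LYP-D3(BJ)/def2-SVP in the gas phase and the energies are given in electronic energy, unless something else is named; a barrier is counted from the complex of the two partners. Splitting the climb from the separated molecules into its parts, the 7.3 kcal/mol of electronic energy to distort partner A, the 8.8 kcal/mol of electronic energy to distort partner B and the electronic interaction energy of -16.7 kcal/mol between them add up to the barrier of -0.6 kcal/mol in electronic energy above the separated molecules at B3LYP-D3(BJ)/def2-SVP in the gas phase. Counted from the complex, the calculation finds a barrier of 8.7 kcal/mol in electronic energy above the complex of the two partners at ωB97M-V/def2-TZVP//B3LYP-D3(BJ)/def2-SVP in the gas phase. Set against that number, the blind forecast of 14.0 kcal/mol for the barrier in electronic energy above the complex of the two partners at ωB97M-V/def2-TZVP//B3LYP-D3(BJ)/def2-SVP in the gas phase was 5.3 kcal/mol too high.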